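Which bonds have to be made and broken, and between which named atoms, in the step `Clc1ccccc1[C:2]1=[CH:4][CH2:6]O[CH2:3]1>>Clc1ccccc1-[c:2]1[cH:4][cH:6]o[cH:3]1.[H][H]`? The step drawn here, read from left to right, is a loss of dihydrogen from a five-membered ring (a 1,4-elimination across the ring). One bond has to be made, H6-H3, and two have to be broken, H6-C6 and C3-H3; three carbon-carbon bonds of the ring change their order in the same step.

The reactant is a dihydrofuran. Its five-membered ring holds four carbons and one oxygen, and going round it one meets C2, C4, C6, the oxygen and C3, with C3 bonded back to C2. The one double bond of this ring joins C2 and C4. C2 bears no hydrogen; its substituent is a benzene ring with a chlorine on the carbon next to the point of attachment. C4 bears one hydrogen. C6 and C3 are the two methylene carbons, one on each side of the oxygen. H6 is one of the two hydrogens on C6, and H3 is one of the two hydrogens on C3. The two reacting hydrogens therefore stand on different carbons, and both of these carbons are bonded to the ring oxygen.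

H6-C6 breaks and C3-H3 breaks. H6-H3 forms, and this new bond leaves as dihydrogen. Within the ring, C6-C4 rises to a double bond, C2-C3 rises to a double bond, and C4-C2 drops to a single bond. The oxygen keeps its two bonds to carbon, as drawn, and the chlorinated benzene ring stays bonded to C2. The organic product is a furan, in which C6 and C3 now each bear one hydrogen.

Both barriers count from the reactant at its lowest located minimum, at B3LYP-D3(BJ)/def2-SVP, with geometries and harmonic frequencies of that level, as an ideal gas at 298.15 K and 1 atm; in this class one molecule passes through the saddle point. From electronic to Gibbs free energy a barrier adds three changes: zero-point energy, thermal enthalpy, and entropy times minus the temperature. This reaction's barrier: 50.4 kcal/mol in electronic energy, 46.9 kcal/mol in free energy; the correction is -3.5 kcal/mol. 159 reactions counted for the class: a median correction of -4.1 kcal/mol, four in five between -4.8 kcal/mol and -3.7 kcal/mol; here it lies over that range. A margin of 0.7 kcal/mol around the electronic barrier less 4.1 kcal/mol took in at least four in five of these reactions: keep it for a further reaction. What the median correction gives here, 46.3 kcal/mol, misses the computed 46.9 kcal/mol by 0.6 kcal/mol: inside the margin; the margin is the longer of that range's two sides from the median, so a reaction beyond the end nearer the median can still lie inside it.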